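Two groups sit on the ring of `CC(=O)C[c:7]1[n:3][n:1][n:5](C)[n:9]1`, and both stand on atoms of the reaction: a methyl group on N5 and, on C7, a methylene carbon that carries an acetyl group. The ring is five-membered, with one carbon and four nitrogens. Its atoms run C7, N3, N1, N5, N9 and back to C7, as the labels in `CC(=O)C[c:7]1[n:3][n:1][n:5](C)[n:9]1` show. N5 thus stands between N1 and N9, and C7 between N3 and N9; N3, N1 and N9 bear no substituent. The ketone carbonyl is separated from C7 by that methylene carbon.

In the step drawn as `CC(=O)C[c:7]1[n:3][n:1][n:5](C)[n:9]1>>CC(=O)C[C:7]#[N+:9][N-:5]C.[N:3]#[N:1]`, C7-N3 breaks and N5-N1 breaks. These two bonds flank the pair N3 and N1, which stay bonded to each other and depart as dinitrogen, `N#N`, drawn with a triple bond between them. The ring is thereby opened, and one molecule becomes two. What remains of the ring is the three-atom chain of C7, N9 and N5 in `C[N-:5][N+:9]#[C:7]CC(C)=O`. There C7 and N9 are joined by a triple bond as drawn, and N9 and N5 by a single bond; N9 carries a formal positive charge and N5 a formal negative one, whereas the reactant as drawn has no formal charges. Both groups stay where they were. The methyl group remains on N5, now one end of the chain, and the methylene carbon with its acetyl group remains on C7, at the other end. Neither group has a bond among those that change. These drawings fix the two ends of the step; they do not show the path between them.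

A card of this reaction's class is counted over 39 reactions that we have computed ourselves, each with a path that joins its two ends; each is, as drawn, a loss of dinitrogen from a 2,5-disubstituted tetrazole to a nitrile imine; all of them have an acceptor group, an alkyl group or a substituted alkyl group as their varied group. At ωB97M-V/def2-TZVP//B3LYP-D3(BJ)/def2-SVP in the gas phase, all energies are electronic; a barrier counts from the minimum at the reactant end of the path. On the card the middle eight tenths of the barriers run from 45.7 kcal/mol to 52.9 kcal/mol, around a median of 51.5 kcal/mol. The card's test on itself: each member is left out in turn and given the median of the others; the mean absolute error is 2.3 kcal/mol, and 79% of the estimates lie within two kcal/mol. The card's estimate for this reaction, made without it, comes to 51.4 kcal/mol. Computed for this reaction itself, the barrier is 51.5 kcal/mol. Among the card's barriers this one lies inside the span that holds eight of ten. The estimate came out 0.1 kcal/mol too low, a miss smaller than the card's mean error of 2.3 kcal/mol. At the saddle point, C7-N3: between 1.78 Å and 1.83 Å in eight of ten of the card's reactions, 1.81 Å by the card's estimate, 1.81 Å in the calculation; N5-N1: between 2.13 Å and 2.26 Å in eight of ten of the card's reactions, 2.16 Å by the card's estimate, 2.15 Å in the calculation. By how far its bonds have changed, this is a late transition state.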